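Take the reaction as drawn: `COC(C)(C)[C:2]#[CH:3].C[S:1][OH:6]>>COC(C)(C)/[CH:2]=[CH:3]/[S@@:1](C)=[O:6]`. C2-H6 and C3-S1 have to form, and O6-H6 has to break. H6 travels from O6 to C2, and S1 bonds to C3, the alkyne carbon that carries a hydrogen. O6 stays on S1 as the sulfoxide oxygen, and the tertiary carbon with its methoxy group and two methyl groups stays on C2.

As drawn, from left to right, this step is a syn addition of a sulfenic acid to an alkyne over five centres, giving the vinyl sulfoxide.

A chemist planning this step wants one number for the climb to its saddle point, yet that single structure has several correct numbers attached to it. How high is the barrier in bare electronic energy? Where does it stand once the other kinds of energy are counted? How far does it move with the level of theory, and with a solvent?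

Unless something else is named, barriers are counted from the separated molecules and given in electronic energy, in the gas phase, at ωB97M-V/def2-TZVP//B3LYP-D3(BJ)/def2-SVP. On that footing the calculation gives a barrier that comes to 13.4 kcal/mol in electronic energy above the separated molecules at ωB97M-V/def2-TZVP//B3LYP-D3(BJ)/def2-SVP in the gas phase. The zero-point vibrations come in next, and here the computed value is a barrier that comes to 12.0 kcal/mol in electronic energy with zero-point energy above the separated molecules at ωB97M-V/def2-TZVP//B3LYP-D3(BJ)/def2-SVP in the gas phase. Enthalpy comes after that, with a barrier that comes to 11.4 kcal/mol in enthalpy above the separated molecules at ωB97M-V/def2-TZVP//B3LYP-D3(BJ)/def2-SVP in the gas phase. Free energy, taken in the harmonic way, shows a barrier that comes to 24.1 kcal/mol in free energy (harmonic, 1 atm) above the separated molecules at ωB97M-V/def2-TZVP//B3LYP-D3(BJ)/def2-SVP in the gas phase. With the low modes treated separately, the saddle point has a barrier that comes to 24.9 kcal/mol in free energy (low modes after Grimme, 1 atm) above the separated molecules at ωB97M-V/def2-TZVP//B3LYP-D3(BJ)/def2-SVP in the gas phase.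

The standard state names the fixed concentration of every dissolved species to which a free energy is referred. Under the molar standard state, the harmonic treatment shows a barrier that comes to 22.2 kcal/mol in free energy (harmonic, 1 M) above the separated molecules at ωB97M-V/def2-TZVP//B3LYP-D3(BJ)/def2-SVP in the gas phase. The separate treatment of the low modes shows a barrier that comes to 23.0 kcal/mol in free energy (low modes after Grimme, 1 M) above the separated molecules at ωB97M-V/def2-TZVP//B3LYP-D3(BJ)/def2-SVP in the gas phase.

Now the geometries stay put and only the method for the energy is swapped. With the saddle point and the minima on both sides kept as optimised at B3LYP-D3(BJ)/def2-SVP, the barrier in electronic energy above the separated molecules in the gas phase comes to 7.6 kcal/mol at B3LYP-D3(BJ)/def2-SVP, 13.9 kcal/mol at B3LYP/6-31G(d), 8.0 kcal/mol at B3LYP-D3(BJ)/6-31G(d) and 13.4 kcal/mol at ωB97M-V/def2-TZVP. Two direct comparisons with the level of the geometry belong here. First, in electronic energy in the gas phase, the change from B3LYP-D3(BJ)/def2-SVP to B3LYP/6-31G(d)//B3LYP-D3(BJ)/def2-SVP raises the barrier, counted from the separated molecules, by 6.3 kcal/mol. Second, in electronic energy in the gas phase, the change from B3LYP-D3(BJ)/def2-SVP to B3LYP-D3(BJ)/6-31G(d)//B3LYP-D3(BJ)/def2-SVP moves the barrier, counted from the separated molecules, by 0.4 kcal/mol: the two values count as about the same.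

Solvent comes last, with two continuum models for each of two solvents. With the first solvent, at B3LYP-D3(BJ)/def2-SVP, in electronic energy, a conductor-like polarizable continuum model of acetonitrile in place of the gas phase raises the barrier, counted from the separated molecules, by 2.6 kcal/mol. With its second model, at B3LYP-D3(BJ)/def2-SVP, in electronic energy, the SMD (solvation model based on density) continuum model of acetonitrile in place of the gas phase raises the barrier, counted from the separated molecules, by 2.3 kcal/mol. With the other solvent, at B3LYP-D3(BJ)/def2-SVP, in electronic energy, a conductor-like polarizable continuum model of toluene in place of the gas phase raises the barrier, counted from the separated molecules, by 1.5 kcal/mol. With its second model, at B3LYP-D3(BJ)/def2-SVP, in electronic energy, the SMD (solvation model based on density) continuum model of toluene in place of the gas phase raises the barrier, counted from the separated molecules, by 1.1 kcal/mol.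

Past the saddle point lies the vinyl sulfoxide `COC(C)(C)/C=C/[S@@](C)=O`. The step ends with a reaction energy of -17.6 kcal/mol in electronic energy between the minima at the two ends of the path at B3LYP-D3(BJ)/def2-SVP in the gas phase. The path closes with a reaction energy of -25.5 kcal/mol in electronic energy between the minima at the two ends of the path at ωB97M-V/def2-TZVP//B3LYP-D3(BJ)/def2-SVP in the gas phase.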